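`[CH2:1]=[N+:7]=[N-:5].C1CC[C:8](C2OCCO2)=[CH:4]C1`

Student: Which number is "the barrier" of this step, when several get quoted for one saddle point?

Tutor: Start from the structures and leave the numbers for later. The diazo compound has a methylene end, C1, joined to the central nitrogen N7, and N7 carries the terminal nitrogen N5. Its partner is a six-membered carbon ring with a double bond between C4 and C8. C4 bears a hydrogen. C8 bears a second ring, which holds two oxygen atoms and is attached through the carbon lying between those oxygens.

The step as drawn is `[CH2:1]=[N+:7]=[N-:5].C1CC[C:8](C2OCCO2)=[CH:4]C1>>C1CC[C@:8]2(C3OCCO3)[N:5]=[N:7][CH2:1][C@@H:4]2C1`. As drawn, from left to right, this step is a 1,3-dipolar cycloaddition of a diazo compound to an alkene.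

Read across the arrow. C1-C4 forms and N5-C8 forms, so two bonds form. C4-C8 drops to a single bond. C1-N7 drops to a single bond. At the transition state the reacting atoms form a ring of five atoms.

Now the open questions. How high does the path climb from the starting molecules? How far does that height move when the geometries stay and the energy method changes? Where does the path end?

A height needs its terms fixed before it can be quoted. Throughout, energies are given in electronic energy at ωB97M-V/def2-TZVP//B3LYP-D3(BJ)/def2-SVP in the gas phase and a barrier is counted from the separated molecules, unless something else is named. The step has an 18.2 kcal/mol barrier above the separated molecules, in electronic energy at ωB97M-V/def2-TZVP//B3LYP-D3(BJ)/def2-SVP in the gas phase.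

That is one number for the saddle point. Next, keep the same geometries and change the method. What does each method give? The barrier in electronic energy above the separated molecules in the gas phase, always with the saddle point and the minima on both sides as optimised at B3LYP-D3(BJ)/def2-SVP, comes to 14.5 kcal/mol at B3LYP-D3(BJ)/def2-SVP, 17.2 kcal/mol at M06-2X/6-311+G(d,p), 18.5 kcal/mol at ωB97X-D/6-311+G(d,p), 18.1 kcal/mol at ωB97X-D/def2-SVP and 18.2 kcal/mol at ωB97M-V/def2-TZVP.

Each of these numbers belongs to one and the same saddle point. How far does each method stand from the one that produced the geometries? Set against B3LYP-D3(BJ)/def2-SVP, M06-2X/6-311+G(d,p)//B3LYP-D3(BJ)/def2-SVP raises the barrier, counted from the separated molecules, by 2.7 kcal/mol; both barriers are in electronic energy in the gas phase. The next comparison uses the same reference: set against B3LYP-D3(BJ)/def2-SVP, ωB97X-D/6-311+G(d,p)//B3LYP-D3(BJ)/def2-SVP raises the barrier, counted from the separated molecules, by 4.0 kcal/mol; both barriers are in electronic energy in the gas phase. The last one uses it as well: set against B3LYP-D3(BJ)/def2-SVP, ωB97X-D/def2-SVP//B3LYP-D3(BJ)/def2-SVP raises the barrier, counted from the separated molecules, by 3.6 kcal/mol; both barriers are in electronic energy in the gas phase.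

That leaves the end of the path, with the new ring closed in the product. The step has a reaction energy of -34.2 kcal/mol between the minima at the two ends of the path, in electronic energy at ωB97M-V/def2-TZVP//B3LYP-D3(BJ)/def2-SVP in the gas phase. The path shows a reaction energy of -26.5 kcal/mol between the minima at the two ends of the path, in electronic energy at B3LYP-D3(BJ)/def2-SVP in the gas phase.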